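What could the forecaster see, and what was hidden from it? It saw the drawn structures, the bonds that change, the level and the medium. It saw no number of the calculation.

The structures themselves are quickly read. The reactant `C[CH:2]1[NH:3][NH:8][CH2:6]O[CH2:7]1` is a saturated ring of six atoms, with two neighbouring nitrogen atoms, N3 and N8, and one ring oxygen. On the product side stand two molecules, `[H]/[N:8]=[NH+:3]\[CH-:2]C` and `O1[CH2:6][CH2:7]1`. Between the two pictures C2-C7 breaks, C6-N8 breaks, and C6-C7 forms, which closes a ring of three atoms with the oxygen. The reacting atoms C2, N3, N8, C6 and C7 make up a ring of five atoms at the transition state.

What would one have to know to guess the height of the barrier? The forecaster reasoned that both breaking bonds are ordinary single bonds with nothing weak about them. It reasoned that closing a three-membered ring should cost energy while the other two bonds are only partly cleaved. The forecaster judged the products unfavourable, a charge-separated fragment beside a small ring, and it expected a high barrier on those grounds. The forecaster thought that the nitrogen lone pairs could help C6-N8 to break, and it thought that help to be small.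

What of the look of the transition state? The forecaster expected a strongly uphill step, and it inferred that the transition state should be late. It expected both breaking bonds to be stretched considerably, and it guessed that C2-C7 would be the longer of the two.

Now to what the calculation gives, geometry first. How long are the three bonds at the saddle point? The calculation gives 1.86 Å for C6-C7 and 2.12 Å for C2-C7 and 2.33 Å for C6-N8 at the transition state.

A length alone does not say how far a bond has changed, and bond orders are needed for that; charges are IAO charges and bond orders are Wiberg bond orders in the IAO basis, at B3LYP-D3(BJ)/def2-SVP on the data set's geometries. The calculation gives a C6-C7 bond order of 0.53 at the transition state, a C2-C7 bond order of 0.44 and a C6-N8 bond order of 0.38. On the two breaking bonds side by side: the bond order of C2-C7 at the transition state, 0.44, is larger than that of C6-N8, 0.38. The remaining two bonds of the five-membered arrangement show a C2-N3 bond order of 1.28 at the transition state and an N3-N8 bond order of 1.26. Taken as shares of each bond's change: C6-C7 stands at 52% of its change in bond order, C2-C7 stands at 55% of its change in bond order, and C6-N8 stands at 64% of its change in bond order. As a single figure, on average the three forming and breaking bonds stand at 57% of their change in bond order.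

How high does the saddle point stand? Before any energy, the convention: what follows is electronic energy at B3LYP-D3/TZVP in the gas phase wherever nothing else is named, with each barrier counted from the reactant as the data set optimised it on its own. The energies are the RGD1 data set's own, at B3LYP-D3/TZVP; the set assigned the saddle point to this reaction with a trained classifier and reports no path followed from it at a DFT level; bond orders and charges are ours, at B3LYP-D3(BJ)/def2-SVP on the data set's geometries. The calculation gives a 104.3 kcal/mol barrier in electronic energy at B3LYP-D3/TZVP in the gas phase (above the reactant as the data set optimised it on its own). For the two sides against each other it gives a reaction energy of 53.3 kcal/mol in electronic energy at B3LYP-D3/TZVP in the gas phase (between the molecules of the two sides, each as the data set optimised it on its own). For the back reaction it gives a reverse barrier of 51.0 kcal/mol in electronic energy at B3LYP-D3/TZVP in the gas phase (above the separate products, each as the data set optimised it on its own).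

That leaves the four guesses, one at a time. On the height: the blind forecast of 72.0 kcal/mol for the barrier in electronic energy at B3LYP-D3/TZVP in the gas phase (above the reactant as the data set optimised it on its own) came out 32.3 kcal/mol too low. On the place of the saddle point between the two sides: the blind forecast that the transition state would be late does not hold: the transition state is central. On the carbon-carbon bond that breaks: the blind forecast of 2.30 Å for C2-C7 at the transition state came out 0.18 Å too long. On the carbon-nitrogen bond that breaks: the forecast of 2.10 Å for C6-N8 came out 0.23 Å too short.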